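Which groups sit at the reacting atoms? In the diene `O=C[C:3]([CH:5]=[CH2:1])=[CH2:4]`, a formyl group stands on C3, and C3 links the methylene end C4 to C5, which is double-bonded to the methylene end C1. C1 and C4 each carry two hydrogens and no other group. In the thiocarbonyl compound `C[C:9](c1ccco1)=[S:6]`, C9 is double-bonded to S6 and carries a methyl group and a furan ring, joined through the ring carbon next to the ring oxygen.

The step as drawn is `O=C[C:3]([CH:5]=[CH2:1])=[CH2:4].C[C:9](c1ccco1)=[S:6]>>C[C@:9]1(c2ccco2)[CH2:1][CH:5]=[C:3](C=O)[CH2:4][S:6]1`. As drawn, from left to right, this step is a hetero-Diels-Alder reaction of a diene with a thiocarbonyl compound.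

What does the product look like? In `C[C@:9]1(c2ccco2)[CH2:1][CH:5]=[C:3](C=O)[CH2:4][S:6]1`, a six-membered ring runs from S6 through C4, C3, C5 and C1 to C9, and C9 closes it back to S6.

Which bonds are new? C1-C9 forms between a methylene end of the diene and the thiocarbonyl carbon. C4-S6 forms between the other methylene end and the sulfur.

Which double bonds are gone, and where does the new one stand? C1-C5 drops to a single bond. C3-C4 drops to a single bond. C9-S6 drops to a single bond. C5-C3 rises to a double bond.

What does C9 bear in the product? It bears four different groups: the methyl group, the furan ring, C1 and S6, with its configuration fixed in the drawing.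

Electronic energies in the gas phase are used throughout; reaction energies are differences between the separate, relaxed molecules of the two sides; the two levels differ in how the energy is computed, not in the structures: the geometries are those of B3LYP-D3(BJ)/def2-SVP. For this step the calculation gives a reaction energy of -36.6 kcal/mol at B3LYP-D3(BJ)/def2-SVP and of -41.4 kcal/mol at ωB97M-V/def2-TZVP; the shift is -4.8 kcal/mol. Over 160 counted steps of this class, the same change of level shifts the reaction energy by -3.8 kcal/mol in the median, by -5.9 kcal/mol to -1.6 kcal/mol in eight of ten; this step is not among those counted; it lies inside that span. Given a further step of the class, the reaction energy at ωB97M-V/def2-TZVP is estimated as the one at B3LYP-D3(BJ)/def2-SVP less 3.8 kcal/mol, with a margin of 2.2 kcal/mol, that span's farthest reach from its median; the margin is on the shift between the two levels alone, not on how accurate either level is; 2.2 kcal/mol of margin on a median of 3.8 kcal/mol is more than half: what carries to a further step is the direction of the shift more than its size. For this step the rule yields -36.6 kcal/mol less 3.8 kcal/mol, that is -40.4 kcal/mol, against -41.4 kcal/mol at ωB97M-V/def2-TZVP; the two values lie 1.0 kcal/mol apart, inside the margin; without the median shift the two values lie 4.8 kcal/mol apart.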